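What actually happens at the ring carbon of this molecule, and how high is the climb?

Let us take it slowly and begin with the molecule at the reactant end of the path, `CC(=O)OCc1cc[c:4]([N+:6]#[C-:8])cc1`. Read it atom by atom. C4 is a carbon of the benzene ring, and it is bonded to N6. N6 carries a formal positive charge and is joined by a triple bond to C8, the terminal atom of the group, which carries a formal negative charge. The ring is six-membered, and para to that group it holds a methylene group, which leads through an oxygen to the ester group.

Now put both ends side by side: `CC(=O)OCc1cc[c:4]([N+:6]#[C-:8])cc1>>CC(=O)OCc1cc[c:4]([C:8]#[N:6])cc1`. As drawn, from left to right, this step is a rearrangement of an isocyanide to a nitrile.

Compare the two sides atom by atom. On the right, C4 is bonded to C8, and N6 has become the terminal atom. The triple bond between those two atoms is drawn on both sides, and the ester end of the molecule is drawn the same on both sides. So the drawing asks for exactly two changes: C4-C8 forms and C4-N6 breaks.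

That leaves several open questions. How do those two bonds share the work along the path? Where does the transition state lie? Does the path stop anywhere on the way? And how high is the climb?

Two conventions for what comes next: unless something else is named, an energy here is an electronic energy at B3LYP-D3(BJ)/def2-SVP in the gas phase, and a barrier is counted from the minimum at the reactant end of the path, and bond orders are Wiberg bond orders in the IAO basis and charges are IAO charges.

Keep your eye on C4 and its two partners, C8 and N6, and read off the distance and the bond order of each pair. In the calculation, at 26% of the stretch of the path in which the bonds change the electronic energy at B3LYP-D3(BJ)/def2-SVP in the gas phase is 31.8 kcal/mol above the minimum at the reactant end of the path, with C4-C8 at 2.02 Å (bond order 0.20), C4-N6 at 1.49 Å (0.86).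

Do the two bonds change together or one after the other? Take each bond on its own and find the place where it stands midway between its two end states. C4-C8 is half changed at 54% of the stretch of the path in which the bonds change, and C4-N6 is half changed at 57% of that stretch.

Does the path pause anywhere along the way? The path has a single stage.

Where, then, is the top of the climb? The transition state lies at 63% of the stretch of the path in which the bonds change, and judged by how far the bond changes have come, the transition state is late.

Look again at C4 and its two partners at that top. There, at 63% of the stretch of the path in which the bonds change the electronic energy at B3LYP-D3(BJ)/def2-SVP in the gas phase is 42.2 kcal/mol above the minimum at the reactant end of the path, with C4-C8 at 1.64 Å (bond order 0.68), C4-N6 at 1.78 Å (0.45). The point at 63% of that stretch is not the path's end: its energy stands 61.4 kcal/mol above the minimum at the product end of the path. The step has a reaction energy of -19.2 kcal/mol in electronic energy between the minima at the two ends of the path at B3LYP-D3(BJ)/def2-SVP in the gas phase.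

And how high is the climb, counted for the whole step? The calculation comes out with a 42.2 kcal/mol barrier in electronic energy above the minimum at the reactant end of the path at B3LYP-D3(BJ)/def2-SVP in the gas phase, and beside it stands a 37.3 kcal/mol barrier in electronic energy above the minimum at the reactant end of the path at ωB97M-V/def2-TZVP//B3LYP-D3(BJ)/def2-SVP in the gas phase.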